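`C[CH:2]1[CH2:1][C:9](=O)[CH2:7]1`

The ring in which the bonds change has four carbon atoms, C2, C1, C9 and C7: what becomes of it in `C[CH:2]1[CH2:1][C:9](=O)[CH2:7]1>>C[CH:2]=[CH2:7].O=[C:9]=[CH2:1]`? This step is classed by the bonds that change in it: two carbon-carbon bonds break and two carbon-carbon single bonds become double bonds; the other members are steps that start from one molecule, taken from two public data sets and computed anew, that share this pattern. In the steps of one class the same bonds change and the same ones share an atom; the members have at most 10 non-hydrogen atoms. The reactant `C[CH:2]1[CH2:1][C:9](=O)[CH2:7]1` is a cyclobutanone, a single molecule whose ring runs from C2 to C1, on to C9, on to C7 and back to C2. C9 is the carbonyl carbon and carries the oxygen by a double bond. C2 carries a methyl group and one hydrogen. C1 and C7 are ring methylene groups with two hydrogens each, and each of them links C2 to C9. The four ring bonds make up two pairs of opposite bonds, and the two bonds of a pair share no atom. One pair breaks: C2-C1 breaks, and C9-C7 breaks. In the other pair, C2-C7 rises to a double bond, and C1-C9 rises to a double bond. Two molecules stand in place of the ring. One is propene, `[CH2:7]=[CH:2]C`, in which C2 now bears the methyl group, one hydrogen and the new double bond, and C7 is a methylene end. The other is ketene, `[CH2:1]=[C:9]=O`, in which C1 is a methylene end and C9 now bears two double bonds, one to C1 and one to oxygen. The two barriers told here count from the minimum at the reactant end of the path; in this class one molecule passes through the saddle point; all at B3LYP-D3(BJ)/def2-SVP, geometries and harmonic frequencies too, as an ideal gas at 298.15 K and 1 atm. Three terms lead from the electronic barrier to the free energy of activation: zero-point energy, thermal enthalpy, and minus the temperature times the entropy, each as a change. A correction of -1.5 kcal/mol leads from this step's barrier of 46.5 kcal/mol in electronic energy to 45.0 kcal/mol in free energy. Among 63 steps of this class the correction runs from -5.0 kcal/mol to -1.7 kcal/mol in four cases of five, with -3.3 kcal/mol as its median; the step told here lies over that range. An estimate for a further step of the class: its electronic barrier with 3.3 kcal/mol taken off, give or take 1.7 kcal/mol; at least four counted steps in five bear that out. On this step the rule predicts 43.2 kcal/mol, the calculation finds 45.0 kcal/mol, 1.8 kcal/mol away, outside the margin.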